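`C[C:2]#[N+:7][N-:1][C:9](c1ccccc1)=[CH2:3]`

A methyl group sits on C2 and a phenyl ring on C9 in `C[C:2]#[N+:7][N-:1][C:9](c1ccccc1)=[CH2:3]>>C[C:2]1=[N:7][N:1]=[C:9](c2ccccc2)[CH2:3]1`. C3 is a methylene end with two hydrogens. N1 and N7 lie between C2 and C9 in the chain. The step drawn here, read from left to right, is a 1,5-electrocyclisation of an N-vinyl nitrile imine.

I count what has to change. C2-C3 forms. The product is drawn with a five-membered ring. C9-C3 drops to a single bond. N1-C9 rises to a double bond. C2-N7 drops to a double bond. That is my list from the drawing, and I hold to it.

Now my questions. How long is the new bond at the saddle point? How far has it come? Do the two carbons that meet shift in charge? Where does the saddle point lie between the two ends? How high is the climb, and where does the step end?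

I take the geometry now. The calculation finds C2-C3 measuring 2.42 Å at the transition state, against C2-C3 measuring 1.50 Å at the product end of the path.

Next I need the electrons. By bond order is meant the Wiberg bond order in the IAO basis, by charge the IAO charge, at B3LYP-D3(BJ)/def2-SVP. For the new bond I read C2-C3 with a bond order of 0.32 at the transition state. C2-C3 has made 26% of its change in bond order. Around C9 I see N1-C9 with a bond order of 1.29 and C9-C3 with a bond order of 1.50. Around N7 I see C2-N7 with a bond order of 2.07 and N1-N7 with a bond order of 1.34.

On to the two carbons that meet. For the nitrile end I find a charge of 0.01 e on C2 at the reactant end of the path and a charge of 0.07 e on C2 at the transition state. For the methylene end I find a charge of -0.38 e on C3 at the reactant end of the path and a charge of -0.39 e on C3 at the transition state.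

I can place the structure now. The saddle point is early, and along the path the bonds change in one stage.

Only the energies remain. The level is B3LYP-D3(BJ)/def2-TZVP//B3LYP-D3(BJ)/def2-SVP in the gas phase and the energies are given in enthalpy, unless something else is named; a barrier is counted from the reactant at its lowest located minimum. The computed path has a barrier in enthalpy above the reactant at its lowest located minimum at B3LYP-D3(BJ)/def2-TZVP//B3LYP-D3(BJ)/def2-SVP in the gas phase that comes to 14.1 kcal/mol. The step closes with a -42.1 kcal/mol reaction energy in enthalpy between the separate, relaxed molecules of the two sides at B3LYP-D3(BJ)/def2-TZVP//B3LYP-D3(BJ)/def2-SVP in the gas phase. For steps of this kind the more reliable ωB97M-V/def2-TZVP puts the reaction energy about 11 kcal/mol lower than B3LYP-D3(BJ)/def2-TZVP does, which would make it about -53 kcal/mol in enthalpy for this step.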